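Every atom keeps its bonds on both sides of this step, and that is the first answer to your question of what moves in this molecule. Here it is: `c1(C(=O)[NH:8][c:3]2[n:2]([n:1]cc2C(N2CCCC2)=O)-[c:7]2[c:6]([Cl:5])ccc[cH:9]2)ccccc1Cl`

The drawing for the start and the drawing for the end are the same, with the same atoms joined in the same order; only the way the two rings face each other differs. One ring is a pyrazole, five-membered, with N1 and N2 bonded to each other. The other is a benzene ring, joined to the pyrazole by the single bond N2-C7. On C3 sits an amide: N8 carries one hydrogen and a carbonyl leading to a second benzene ring with its own chlorine. The pyrazole carbon beside C3 carries a carbonyl joined to the nitrogen of a pyrrolidine ring, and that group lies away from the axis.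

The motion is a turn around the bond between two aromatic rings, through the plane.

Hold the pyrazole still in your mind and swing the benzene ring about N2-C7, and each edge of one ring has to pass an edge of the other. The neural network potential OrbMol v2 provided the geometries and energies.

Read the ring atoms that flank N2-C7 first. Next to the axis, C6 bears a chlorine, C9 bears a hydrogen, C3 bears a nitrogen substituent and N1 is bare.

That drawing leaves several questions open. Which atoms meet on the way through? How far from one plane do the rings sit at each of the three points? Which contacts come nearest on each edge? Does the axis bond change, and does the angle at C7 open? What does the passage cost, and does it end level with its start?

Going through the plane brings C3 past C9 and N1 past C6.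

The passage with C3 facing C6 was not computed.

Now take the shape along the path. The angle between the two ring planes is about 65° in the form it leaves, 5° in the transition structure and about 65° in the form it reaches. At the saddle point the dihedral angle C3-N2-C7-C6 comes to -173°.

Next, look at each edge in turn. On the edge where C3 faces C9, the closest contact at the saddle point is N8···H9 at 2.20 Å. Where N1 passes C6, the nearest approach is N1···Cl5 at 2.82 Å.

The potential was trained to match ωB97M-V/def2-TZVPD.

The axis itself comes next. At the saddle point N2-C7 measures 1.43 Å; it is 1.42 Å in the form it leaves and 1.42 Å in the form it reaches. The angle N2-C7-C9 is 119° at all three points.

Gas-phase electronic energy is meant, counted from the starting minimum.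

The passage through the plane carries a 12.7 kcal/mol barrier.

The path began from a single starting conformer.

Last, compare the two ends of the path. The end minus the start is 0.7 kcal/mol, too little to call one the lower.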